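Question: reading forward from the structures, how does the step `C[C:7](C)=[N+:9]=[N-:6].CC(C)(C)[C:5]#[C:2]C>>CC(C)(C)[C:5]1=[C:2](C)[C:7](C)(C)[N:9]=[N:6]1` run from its reactant end to its product end, and how high is its barrier?

The diazo compound `C[C:7](C)=[N+:9]=[N-:6]` carries two methyl groups on C7. C7 is joined to N9, and N9 is joined to the terminal nitrogen N6. As drawn, N9 bears the positive formal charge and N6 the negative one. The alkyne `CC(C)(C)[C:5]#[C:2]C` has a tert-butyl group on C5 and a methyl group on C2, so its two alkyne carbons bear different groups. In the drawn product `CC(C)(C)[C:5]1=[C:2](C)[C:7](C)(C)[N:9]=[N:6]1`, C5 keeps its tert-butyl group and is bonded to N6, C2 keeps its methyl group and is bonded to C7, and C7 keeps both of its methyl groups and stays bonded to N9. The other pairing of the ends, with C5 on C7 and C2 on N6, is not the one drawn here. The drawn product contains a five-membered ring and shows no formal charges.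

Two bonds form, C7-C2 and N6-C5. C7-N9 is drawn double in the diazo compound and drops to a single bond in the ring. C2-C5 is drawn triple in the alkyne and double in the ring. N9-N6 is drawn double on both sides.

As drawn, from left to right, this step is a 1,3-dipolar cycloaddition of a diazo compound to an alkyne. Along the path the bonds change in one stage.

Now the path itself. The level is B3LYP-D3(BJ)/def2-SVP in the gas phase, the energies are given in electronic energy and a barrier is counted from the complex of the two partners, unless something else is named. Charges are IAO charges and bond orders are Wiberg bond orders in the IAO basis.

What do C7-C2 and N6-C5 measure on the way to the transition state, and what is the energy there? 25% of the way along the stretch of the path in which the bonds change, the electronic energy at B3LYP-D3(BJ)/def2-SVP in the gas phase lies 17.7 kcal/mol above the complex of the two partners; C7-C2 measures 2.41 Å (bond order 0.19), N6-C5 measures 2.38 Å (0.18).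

Where does the transition state lie? The transition state comes at 31% of the stretch of the path in which the bonds change.

How far have the bond changes come there? Judged by how far the bond changes have come at the transition state, 24% on average (under 40% early, over 60% late), the transition state is early; the per cent of the stretch says where it lies on the way, which is another measure.

How high is the transition state? The path's saddle point carries an 18.1 kcal/mol barrier in electronic energy above the complex of the two partners at B3LYP-D3(BJ)/def2-SVP in the gas phase. Beside it stands a 19.3 kcal/mol barrier in electronic energy above the complex of the two partners at ωB97M-V/def2-TZVP//B3LYP-D3(BJ)/def2-SVP in the gas phase.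

What do C7-C2 and N6-C5 measure at a point beyond the transition state? 74% of the way along the stretch of the path in which the bonds change, the electronic energy at B3LYP-D3(BJ)/def2-SVP in the gas phase lies 10.4 kcal/mol below the complex of the two partners; C7-C2 measures 1.80 Å (bond order 0.82), N6-C5 measures 1.87 Å (0.75).

The point at 74% of that stretch is not the path's end: its energy stands 37.9 kcal/mol above the minimum at the product end of the path. For the whole step, the calculation finds a reaction energy that comes to -48.3 kcal/mol in electronic energy between the minima at the two ends of the path at B3LYP-D3(BJ)/def2-SVP in the gas phase.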